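I keep looking at `CO[C@@H:2]1[CH:4]=[C:8](O[Si](C)(C)C)[C:5]1=O>>CO/[CH:2]=[CH:4]/[C:8](O[Si](C)(C)C)=[C:5]=O`: how far along the path does its saddle point lie, and does this step go with the others of its class?

Begin with the bonds. C5-C2 breaks, and no new bond forms between atoms that stood apart. Now read the left side. The reactant `CO[C@@H:2]1[CH:4]=[C:8](O[Si](C)(C)C)[C:5]1=O` holds a four-membered ring of carbon atoms, with one double bond in the ring and one carbonyl group on it. Around that ring, C2 is joined to C4, C4 to C8, C8 to C5, and C5 to C2. The double bond of the ring is C8-C4, and C5 is the carbonyl carbon. The right side, `CO/[CH:2]=[CH:4]/[C:8](=[C:5]=O)O[Si](C)(C)C`, has no ring: an open chain runs from C2 through C4 and C8 to C5, and C5 ends the chain with its oxygen.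

As drawn, from left to right, this step is an electrocyclic ring opening of a cyclobutenone to a vinylketene.

Now take the reacting atoms one at a time and see what each one bears. C2 carries a methoxy group and one hydrogen, and it is the stereocentre of the reactant. That centre is gone on the right side, where C2 is an alkene carbon. C4 carries one hydrogen on both sides. C8 carries the trimethylsilyloxy group, and that group stays on C8 from left to right. C5 carries its oxygen and nothing else. So the bond that breaks joins the carbonyl carbon to the carbon with the methoxy group, and the trimethylsilyloxy group stands on the ring carbon next to the carbonyl carbon.

The drawing also redraws the bonds along the chain. C5-C8 rises to a double bond, and C5 then stands between C8 and its oxygen with two double bonds. C4-C2 rises to a double bond, and the methoxy group then sits on an alkene carbon. C8-C4 drops to a single bond, and it then links the alkene part of the chain to the ketene part. What remains is the position of the saddle point on the path between these two structures, and the place of this step within its class.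

How far a bond has come means the share that it has made of its change in Wiberg bond order between the path's two ends; energies are electronic, at B3LYP-D3(BJ)/def2-SVP, in the gas phase, counted from the minimum at the reactant end of the path. 26.5 kcal/mol up to the saddle point, +10.1 kcal/mol from end to end of the path. The saddle point has C5-C2 at 2.20 Å (bond order 0.36). The 709 steps of its class, computed alike, have a median of 59% for how far the breaking bond has come at the saddle point, and eight of ten lie between 56% and 63%; here it is 63%: this step lies at the upper edge of that span, within a point of its end. Up to a reaction energy of -1.0 kcal/mol, their median, these steps make up the half with the lower reaction energies, with saddle points at a median of 58%; the other half at 60%: in this class the bonds have come less far at the saddle points of the steps with the lower reaction energies; this step is of the half with the higher reaction energies. Its class beside two others computed alike, in the order of their median reaction energies; each gives that median and the median of how far the bonds have come at the saddle points: a gas-phase shift of a hydrogen from oxygen to silicon within the Lewis adduct of a silylene with a single water or alcohol molecule, the second half of the insertion into the O-H bond, 101 steps: -55.2 kcal/mol, 60%; a [2,3]-sigmatropic rearrangement of an allylic sulfoxide or selenoxide (the Mislow-Evans type), 97 steps: -10.3 kcal/mol, 45%; this step's class, 709 steps: -1.0 kcal/mol, 59%. A next step of this step's class has 4 points to allow for around the class's median: eight of ten or more of its steps keep within that; less far the lower that next step's reaction energy. At the more reliable ωB97M-V/def2-TZVP the median reaction energy for the [2,3]-sigmatropic rearrangement of an allylic sulfoxide or selenoxide would be about -1 kcal/mol in place of -10.3 kcal/mol. In solution an allylic sulfoxide is as a rule more stable than its sulfenate, so that rearrangement usually runs slightly uphill.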